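`CC[C:4]#[CH:5].Cl[B:9](Cl)[Cl:1]`

Two bonds have to be made, C5-B9 and C4-Cl1, and one has to be broken, B9-Cl1, in the reaction as drawn: `CC[C:4]#[CH:5].Cl[B:9](Cl)[Cl:1]>>CC/[C:4](=[CH:5]/[B:9](Cl)Cl)[Cl:1]`. The step drawn here, read from left to right, is a haloboration of an alkyne, boron and the halogen adding to one side over four centres. On the left stand two molecules. The alkyne `[CH:5]#[C:4]CC` is a terminal one: its triple bond joins C4, which carries an ethyl group, to C5, which carries a hydrogen. Boron trichloride, `Cl[B:9](Cl)[Cl:1]`, has three chlorine atoms on B9, and Cl1 is one of them. On the right stands a single molecule, `CC/[C:4]([Cl:1])=[CH:5]/[B:9](Cl)Cl`, an alkenyl dichloroborane. Cl1 passes from B9 to C4, and B9 is bonded to C5. C5-C4 is a double bond in this product. C4 bears the ethyl group and Cl1; C5 bears the hydrogen and B9; B9 bears the two remaining chlorine atoms. Across the double bond, Cl1 and B9 stand on one side, with the ethyl group opposite B9.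

The two levels differ in how the energy is computed, not in the structures: the geometries are those of B3LYP-D3(BJ)/def2-SVP; a reaction energy is the difference between the separate, relaxed molecules of the two sides; all energies are electronic energies in the gas phase. This step's reaction energy reads -23.6 kcal/mol at B3LYP-D3(BJ)/def2-SVP and -19.8 kcal/mol at ωB97M-V/def2-TZVP: a shift of +3.8 kcal/mol. For this class (87 counted steps), the shift has its median at +4.0 kcal/mol; +3.0 kcal/mol to +4.4 kcal/mol holds eight of ten; this step, one of those counted, lies inside that span. On a further step of the class, the class's rule gives that step's reaction energy at ωB97M-V/def2-TZVP as the one at B3LYP-D3(BJ)/def2-SVP plus 4.0 kcal/mol, usually to within 1.0 kcal/mol, that span's farthest reach from its median; it is the shift's spread that the margin measures: how near either level comes to the true value is another matter. For this step the rule yields -23.6 kcal/mol plus 4.0 kcal/mol, that is -19.6 kcal/mol, where ωB97M-V/def2-TZVP gives -19.8 kcal/mol; the difference, 0.2 kcal/mol, is inside the margin; taken over unchanged, the value at B3LYP-D3(BJ)/def2-SVP would lie 3.8 kcal/mol from the one at ωB97M-V/def2-TZVP.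

How often such an estimate holds was counted on some computed cases of the class; for further cases it may hold less often.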